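`C[C@@H:8](C1OCCO1)[C:5](=O)[CH:1]=[N+:9]=[N-:7]>>C[C@@H:8](C1OCCO1)[CH:1]=[C:5]=O.[N:9]#[N:7]`

`C[C@@H:8](c1ncco1)[C:5](=O)[CH:1]=[N+:9]=[N-:7]>>C[C@@H:8](c1ncco1)[CH:1]=[C:5]=O.[N:9]#[N:7]`

The pair shown is made of two reactions of a single class: from left to right as drawn, a Wolff rearrangement each time.

Both the 1,3-dioxolan-2-yl member and the oxazol-2-yl member change the same bonds at the same labelled atoms. On the left-hand side of each stands one molecule, a diazoketone: the carbonyl carbon C5 is bonded to C8 and to the diazo carbon C1, and C1 bears the nitrogen pair N9 and N7. On the right-hand side of each stand two molecules, a ketene and molecular nitrogen. Comparing the two sides, C8-C1 is the new bond that forms, while C8-C5 breaks and C1-N9 breaks. C5-C1 rises to a double bond, and that gives the ketene unit. N9-N7, drawn double on the left-hand side, is a triple bond on the right-hand side. The one group that is changed is the ring on C8. In the 1,3-dioxolan-2-yl member it is a saturated five-membered ring with two oxygens, bonded through the carbon between them. In the oxazol-2-yl member it is a five-membered ring with one nitrogen, one oxygen and two ring double bonds, also bonded through the carbon between the two heteroatoms. On both sides the group stands directly on C8, and C8 is one of the atoms whose bonds change.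

Lower means more negative or less positive, and a lower member is named only where the two differ by more than 1.0 kcal/mol; for both members the reaction energy is taken between the separate, relaxed molecules of the two sides, right-hand side less left-hand side; the same structures, those optimised in the gas phase, are used in both media; the four reaction energies are electronic energies, computed at B3LYP-D3(BJ)/def2-SVP.

Taken in the gas phase, the reaction energy is -23.1 kcal/mol in the 1,3-dioxolan-2-yl member's case and -19.7 kcal/mol in the oxazol-2-yl member's: a difference of 3.4 kcal/mol, and the 1,3-dioxolan-2-yl member lies lower.

In a conductor-like polarizable continuum model of toluene, -21.7 kcal/mol is computed as the reaction energy of the 1,3-dioxolan-2-yl member, -19.0 kcal/mol as that of the oxazol-2-yl member: the 1,3-dioxolan-2-yl member is lower in reaction energy by 2.7 kcal/mol.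

The difference, the oxazol-2-yl member's reaction energy less the 1,3-dioxolan-2-yl member's, is what a formal exchange would cost or give: the oxazol-2-yl member's reaction forwards together with the 1,3-dioxolan-2-yl member's backwards.

Putting the conductor-like model of toluene in place of the gas phase shifts the 1,3-dioxolan-2-yl member's reaction energy by +1.4 kcal/mol and the oxazol-2-yl member's by +0.7 kcal/mol: the difference goes from +3.4 kcal/mol to +2.7 kcal/mol, a change of 0.7 kcal/mol.

From 108 reactions of this class 135 pairs were formed and counted: a pair's difference changes by a median of 0.3 kcal/mol, against 1.4 kcal/mol for a reaction energy alone, both as sizes; in eight pairs out of ten the change is 0.6 kcal/mol or less; ranking is possible in the gas phase for 63 pairs: in the conductor-like model of toluene the ranking comes out the same in 58, opposite in none, too close to call in 5; this pair is part of that count.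

If the pair is a new one of this class, take the difference as it stands in the gas phase and use that value in the conductor-like model of toluene: eight pairs out of ten stay within 0.6 kcal/mol; the lower member stays the lower in 58 of 63 pairs that can be ranked; one reaction energy alone shifts by 1.4 kcal/mol in the median, at least double the 0.3 kcal/mol of a difference; the counts compare one setting with the other and give no verdict on the continuum model.

This pair's own difference changes by 0.7 kcal/mol between the two settings, outside the rule's 0.6 kcal/mol; the 1,3-dioxolan-2-yl member stays the lower member, in the gas phase and in the conductor-like model of toluene.

How often such an estimate holds was counted on some computed cases of the class; for further cases it may hold less often.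

The gas-phase reaction energies are better taken from ωB97M-V/def2-TZVP, which on the same geometries gives -35.0 kcal/mol for the 1,3-dioxolan-2-yl member and -31.9 kcal/mol for the oxazol-2-yl member.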